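`O=c1o[cH:1][cH:8][c:9](-c2ccccc2)[cH:6]1.CO[C:2]#[CH:3]>>CO[C:2]1=[CH:3][C@@H:1]2OC(=O)[C@H:6]1[C:9](c1ccccc1)=[CH:8]2`

`O=c1o[cH:1][cH:8][c:9](-c2ccccc2)[cH:6]1.[CH:2]#[CH:3]>>O=C1O[C@@H:1]2[CH:8]=[C:9](c3ccccc3)[C@H:6]1[CH:2]=[CH:3]2`

The two reactions drawn here belong to one class: read from left to right, each is a Diels-Alder reaction of a 2-pyrone with an alkyne.

The methoxy member and the hydrogen member start from the same pyrone, `O=c1[cH:6][c:9](-c2ccccc2)[cH:8][cH:1]o1`, a ring made up of the carbonyl carbon, the ring oxygen, and the carbons C1, C8, C9 and C6. C1 sits on the ring oxygen, C6 sits on the carbonyl carbon, and a phenyl group sits on C9. The alkyne partner is what differs: methoxyacetylene, `C#COC`, in the methoxy member and acetylene, `C#C`, in the hydrogen member.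

The bond changes are the same in both members. Two bonds form, C6-C2 and C1-C3, and no bond is drawn as breaking. Within the old ring, C9-C8 rises to a double bond, while C6-C9 and C8-C1 each drop to a single bond. C2-C3 goes from a triple bond to a double bond.

The one changed group sits on C2, an atom that takes on a new bond: the methoxy member has a methoxy group there, and the hydrogen member has a hydrogen. C3 carries a hydrogen in both.

Each product is a bridged bicyclic lactone with C1 and C6 as bridgeheads. Three two-atom bridges join them: the ring oxygen with the carbonyl carbon, C8 with C9, and C3 with C2.

At 1.0 kcal/mol or less a gap counts as too close to call; each structure is the one optimised in the gas phase, and the solvent model is laid on it by a single point; every barrier below is an electronic energy at B3LYP-D3(BJ)/def2-SVP; both members' barriers are counted from the separated molecules.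

For the methoxy member the barrier in the gas phase is 17.4 kcal/mol, for the hydrogen member it is 18.9 kcal/mol; between the two lies a gap of 1.5 kcal/mol, the methoxy member being the lower.

In a conductor-like polarizable continuum model of toluene one finds a barrier of 18.4 kcal/mol for the methoxy member and of 19.4 kcal/mol for the hydrogen member: the two lie 1.0 kcal/mol apart, too close to call.

From the gas phase to the conductor-like model of toluene the methoxy member's barrier moves by +1.0 kcal/mol and the hydrogen member's by +0.5 kcal/mol; the gap, the hydrogen member's barrier less the methoxy member's, goes from +1.5 kcal/mol to +1.0 kcal/mol: a move of 0.5 kcal/mol.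

Over 533 counted pairs, made of 315 reactions of this class, a barrier's move has a median size of 0.7 kcal/mol, a gap's move one of 0.2 kcal/mol, and eight of ten gaps move by no more than 0.5 kcal/mol; among the 344 pairs with a called gap in the gas phase the order is the same in the conductor-like model of toluene for 320, the other way round for none and too close to call for 24; the count holds this pair too.

As for a further pair of this class, the gap in the conductor-like model of toluene is usually found within 0.5 kcal/mol of the gap in the gas phase; a single barrier is another matter: its median move, 0.7 kcal/mol, is at least twice the gap's, 0.2 kcal/mol; the 0.5 kcal/mol comes from the spread of the gaps' moves and holds nothing of the error of the continuum model.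

Worked on this pair: a move of 0.5 kcal/mol, within the 0.5 kcal/mol that eight of ten keep; the order of the two is called in the gas phase and too close to call in the conductor-like model of toluene.

How often such an estimate holds was counted on some computed cases of the class; for further cases it may hold less often.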